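On seeing `Cc1ncc(C[N:2](CCC[CH2:8][Br:3])[C@H]2CCCc3nc(-c4ccccc4)ncc32)n1C>>Cc1ncc(C[N+:2]2([C@H]3CCCc4nc(-c5ccccc5)ncc43)CCC[CH2:8]2)n1C.[Br-:3]`, the forecaster thought of a nitrogen reaching for the far end of its own chain. What happens here is a displacement of bromide by an amine of the same chain, which closes a ring. In the reactant N2 is a tertiary amine nitrogen. It bears a methylene group on the imidazole ring, a carbon of the fused ring system and the four-carbon chain that ends in C8, and Br3 sits on C8. N2-C8 forms and C8-Br3 breaks. The product holds a new five-membered ring around a positively charged nitrogen, and a bromide anion stands beside it.

The forecaster reasoned that charge would separate in the gas phase with nothing around it to absorb it. It concluded that the transition state would therefore lie late. The forecaster judged bromide a good leaving group and C8 an open primary carbon. The large molecule, with its two nitrogen-bearing aromatic rings, was thought to help carry the growing charge. The forecaster reasoned that closing so small a ring would freeze few rotors. Against this, the forecaster argued that N2 would become more encumbered on turning quaternary, and that its heteroaryl substituent would slightly weaken it as a nucleophile. The ring angles of the tether were expected to add a further cost. The forecaster assumed that simple reactions of amines with alkyl bromides in the gas phase would set the scale for the barrier. It concluded that the gain and the costs would roughly cancel. C8-Br3 should be strongly stretched at the transition state. N2-C8 should be fairly short there, though somewhat long for an unconstrained case because of the tether and the groups on N2.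

The neural network potential OrbMol v2 provided both energies and geometries. Counting starts at the path's first minimum, with gas-phase free energy (298 K and 1 atm, Grimme's treatment of low modes). The ring closure carries a 33.1 kcal/mol barrier. The blind forecast of 24.0 kcal/mol for the barrier lay 9.1 kcal/mol too low. Beside it stands a reaction energy that comes to 17.9 kcal/mol between the minima at either end, where the products lie together as an ion pair. Wiberg bond orders were taken from GFN2-xTB. Next come N2-C8 with a bond order of 0.36 at the transition state and C8-Br3 with a bond order of 0.52. The two sides of the step give C8-Br3 at 1.95 Å at the reactant end and N2-C8 at 1.52 Å at the path's end. The new ring bond appears with N2-C8 of length 2.01 Å at the transition state. The forecast of 2.08 Å for N2-C8 turned out 0.07 Å too long. The bond to bromine is computed with C8-Br3 of length 2.54 Å in the transition state. The guess of 2.60 Å for C8-Br3 ended up 0.06 Å too long. The path was followed from a single starting conformer. The potential was trained to match ωB97M-V/def2-TZVPD. The reaction energy is uphill only because nothing solvates the ions in the gas phase: in a polar solvent such a ring closure runs downhill, to the ammonium salt.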